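Let us put the step on the board, `CC(C)[C:3]1=[CH:1][CH2:9][S:6](=O)(=O)[C@H:7]1C>>CC(C)/[C:3]([CH:1]=[CH2:9])=[CH:7]/C.O=[S:6]=O`, and start with the bonds: C9-S6 and C7-S6 have to break, and S6 leaves with both of its oxygens. Nothing new is joined to anything here, so the remaining changes lie in the carbon chain. C9-C1 rises to a double bond, C3-C7 rises to a double bond, and C1-C3 drops to a single bond. The ring as drawn has five atoms, C3, C1, C9, S6 and C7, with the isopropyl group on C3 and the methyl group on C7.

The step drawn here, read from left to right, is a cheletropic loss of sulfur dioxide from a 3-sulfolene to a diene.

We take the saddle point and the minima on both sides as optimised at B3LYP-D3(BJ)/def2-SVP in gas phase, and every other level we look at today is a single point on those structures. How high is the saddle point at each level? And how far does the number differ from one level to the next?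

Before any number goes on the board, we note that energies are given in electronic energy at B3LYP-D3(BJ)/def2-SVP in the gas phase, unless something else is named, and a barrier is counted from the reactant at its lowest located minimum. For this step the optimisation itself gives a barrier in electronic energy above the reactant at its lowest located minimum at B3LYP-D3(BJ)/def2-SVP in the gas phase that comes to 22.7 kcal/mol. Our first single point brings a barrier in electronic energy above the reactant at its lowest located minimum at B3LYP-D3(BJ)/6-31G(d)//B3LYP-D3(BJ)/def2-SVP in the gas phase that comes to 25.8 kcal/mol. The second one yields a barrier in electronic energy above the reactant at its lowest located minimum at B3LYP-D3(BJ)/def2-TZVP//B3LYP-D3(BJ)/def2-SVP in the gas phase that comes to 28.7 kcal/mol. For the third, we write down a barrier in electronic energy above the reactant at its lowest located minimum at M06-2X/6-311+G(d,p)//B3LYP-D3(BJ)/def2-SVP in the gas phase that comes to 32.5 kcal/mol.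

Now the far side of the step, the diene and the sulfur dioxide apart from each other. The optimised structures give a reaction energy of 12.4 kcal/mol in electronic energy between the separate, relaxed molecules of the two sides at B3LYP-D3(BJ)/def2-SVP in the gas phase. The single points add a reaction energy of 15.9 kcal/mol in electronic energy between the separate, relaxed molecules of the two sides at B3LYP-D3(BJ)/6-31G(d)//B3LYP-D3(BJ)/def2-SVP in the gas phase and a reaction energy of 16.5 kcal/mol in electronic energy between the separate, relaxed molecules of the two sides at B3LYP-D3(BJ)/def2-TZVP//B3LYP-D3(BJ)/def2-SVP in the gas phase. The remaining entry on our board is a reaction energy of 18.3 kcal/mol in electronic energy between the separate, relaxed molecules of the two sides at M06-2X/6-311+G(d,p)//B3LYP-D3(BJ)/def2-SVP in the gas phase.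

What remains is to go back to the barriers and write each single point beside the optimisation, in the same order as before. For our first single point, set against B3LYP-D3(BJ)/def2-SVP, B3LYP-D3(BJ)/6-31G(d)//B3LYP-D3(BJ)/def2-SVP raises the barrier, counted from the reactant at its lowest located minimum, by 3.1 kcal/mol, both in electronic energy in the gas phase. Moving along the board, set against B3LYP-D3(BJ)/def2-SVP, B3LYP-D3(BJ)/def2-TZVP//B3LYP-D3(BJ)/def2-SVP raises the barrier, counted from the reactant at its lowest located minimum, by 6.0 kcal/mol, both in electronic energy in the gas phase. And for the third entry, set against B3LYP-D3(BJ)/def2-SVP, M06-2X/6-311+G(d,p)//B3LYP-D3(BJ)/def2-SVP raises the barrier, counted from the reactant at its lowest located minimum, by 9.8 kcal/mol, both in electronic energy in the gas phase.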